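The bonds to be made and broken carry the atom labels of the drawn reaction: `O=c1o[cH:2][cH:1][c:6](-c2ccccc2)[cH:9]1.CO[C:5]#[CH:4]>>CO[C:5]1=[CH:4][C@@H:9]2C(=O)O[C@H:2]1[CH:1]=[C:6]2c1ccccc1`. As drawn, from left to right, this step is a Diels-Alder reaction of a 2-pyrone with an alkyne. C9-C4 and C2-C5 are the two bonds to be made; the remaining changes are changes of bond order. The pyrone `O=c1[cH:9][c:6](-c2ccccc2)[cH:1][cH:2]o1` is a six-membered ring of five carbons and one oxygen. The ring oxygen joins the carbonyl carbon to C2, and the chain C2, C1, C6, C9 closes the ring at the carbonyl carbon. C2 carries a hydrogen and is bonded to the ring oxygen; C9 carries a hydrogen and is bonded to the carbonyl carbon; C1 carries a hydrogen, and C6, the neighbour of C9, carries the phenyl group. In the drawn form of this ring, C1-C2 and C9-C6 are the double bonds. The alkyne `[CH:4]#[C:5]OC` is terminal: C4 carries a hydrogen and C5 a methoxy group. C2-C5 joins two carbons that each carry an oxygen, and C9-C4 joins two carbons that each carry a hydrogen. The product `CO[C:5]1=[CH:4][C@@H:9]2C(=O)O[C@H:2]1[CH:1]=[C:6]2c1ccccc1` is bicyclic, with C2 and C9 as bridgeheads. Three bridges connect them: C1 and C6; C5 and C4; and the ester link of the carbonyl carbon and the ring oxygen. C1-C2 and C9-C6 each drop to a single bond, C6-C1 rises to a double bond, and C4-C5, a triple bond in the alkyne, is a double bond in the product. C2 and C9, each with its hydrogen, are the two stereocentres drawn in the product. The energies are electronic, in the gas phase; by reaction energy is meant the difference between the separate, relaxed molecules of the two sides; both levels are run on one set of geometries, from B3LYP-D3(BJ)/def2-SVP. The reaction energy of this step is -47.6 kcal/mol at B3LYP-D3(BJ)/def2-SVP, -40.7 kcal/mol at B3LYP-D3(BJ)/def2-TZVP: a shift of +6.9 kcal/mol. In this class, with 389 steps counted, shifts run from +6.3 kcal/mol to +8.0 kcal/mol in eight cases of ten, with a median of +7.0 kcal/mol; this step, one of those counted, lies inside that span. On a further step of the class, the reaction energy at B3LYP-D3(BJ)/def2-TZVP is estimated as the one at B3LYP-D3(BJ)/def2-SVP plus 7.0 kcal/mol, give or take 1.0 kcal/mol, that span's farthest reach from its median; that margin is on the change of level alone. Applied to this step, the rule turns -47.6 kcal/mol into -40.6 kcal/mol (plus 7.0 kcal/mol); at B3LYP-D3(BJ)/def2-TZVP the calculation gives -40.7 kcal/mol; the two values lie 0.1 kcal/mol apart, inside the margin. B3LYP-D3(BJ)/def2-TZVP puts this step's reaction energy too high: on the same geometries ωB97M-V/def2-TZVP gives -49.7 kcal/mol.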